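Start with what sits around the two methylene carbons of the ring in this step: `C[C:5]1=[C:1](c2ccco2)[CH2:4][CH:9]=[CH:8][CH2:6]1>>C[c:5]1[c:1](-c2ccco2)[cH:4][cH:9][cH:8][cH:6]1.[H][H]`. As drawn, from left to right, this step is a loss of dihydrogen from a cyclohexa-1,4-diene to an arene. Which atoms are you looking at? The reactant is a six-membered carbon ring, and its two methylene carbons are C4 and C6, each with two hydrogens. One hydrogen on each is named here after its carbon: H4 on C4 and H6 on C6. What are their neighbours? C4 is bonded to C1 and C9, and C1 bears the furyl group, attached through the furan carbon next to the ring oxygen. C6 is bonded to C5 and C8, and C5 bears the methyl group. C1 and C5 share one of the two ring double bonds. C8 and C9 share the other, and each of those two carbons bears one hydrogen and no other group.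

What changes? Two bonds break, H4-C4 and C6-H6, and one bond forms, H4-H6, which is the dihydrogen molecule on the right. The ring keeps its six carbons, and no carbon-carbon bond forms or breaks. C4-C1, C4-C9, C5-C6 and C6-C8, single as drawn on the left, gain double-bond character. C1-C5 and C8-C9, double as drawn on the left, give up double-bond character. The furan ring carries no labels and stands the same on both sides. What is new on the right? A benzene ring, in which C4 and C6 now each bear one hydrogen, with the furyl and methyl groups on neighbouring ring carbons.

In this class one molecule passes through the saddle point; level, geometries and harmonic frequencies: B3LYP-D3(BJ)/def2-SVP, gas phase; both barriers count from the reactant at its lowest located minimum. Vibrations keep half a quantum each even at absolute zero: the zero-point energy; its change on the way to the saddle point goes into the barrier. 45.9 kcal/mol in electronic energy, 41.2 kcal/mol with zero-point energy: a correction of -4.7 kcal/mol. Over 74 counted reactions of the class: a median of -4.6 kcal/mol, -5.0 kcal/mol to -4.4 kcal/mol for four in five. Taking 4.6 kcal/mol off the electronic barrier of each of these reactions gave the one with zero-point energy to within 0.4 kcal/mol in at least four cases in five: the margin to keep. Here: 45.9 kcal/mol less 4.6 kcal/mol leaves 41.3 kcal/mol, against 41.2 kcal/mol computed: 0.1 kcal/mol apart, inside the margin.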